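Two bonds have to form and one has to break in `C[C:5]#[C:2]C.COCO[BH:7]OCOC>>COCO[B:7](OCOC)/[C:5](C)=[CH:2]/C`: C5-B7 and C2-H7 form, and B7-H7 breaks. The step drawn here, read from left to right, is a hydroboration of an alkyne by a free monomeric borane, boron and hydrogen adding to one side over four centres. The alkyne `C[C:5]#[C:2]C` is a chain of four carbons, with C5 and C2 as its two inner atoms, joined by the triple bond; each of these atoms carries one methyl group. The alkyne is symmetric as drawn, so the labels alone tell C5 from C2. The borane `COCO[BH:7]OCOC` has a boron atom, B7, with three neighbours: H7 and two oxygen atoms, each oxygen belonging to a methoxymethoxy group. In the product `C/[CH:2]=[C:5](\C)[B:7](OCOC)OCOC`, C5 bears B7 and a methyl group, C2 bears the former H7 and a methyl group, and the triple bond between them has become a double bond, with B7 and H7 on one side of it and the two methyl groups on the other. On geometries from B3LYP-D3(BJ)/def2-SVP throughout: electronic energies in the gas phase, with barriers from the separated molecules. From M06-2X/def2-TZVP to ωB97M-V/def2-TZVP this step's barrier goes from 26.9 kcal/mol to 25.3 kcal/mol: by -1.6 kcal/mol. That move has a median of -0.7 kcal/mol in its class (126 steps computed alike) and runs from -1.6 kcal/mol to -0.2 kcal/mol in eight of ten: this step lies at the lower edge of that span. The class's median move, -0.7 kcal/mol, is smaller than the allowance, so it is the allowance that counts; for a next step computed alike expect the barrier at ωB97M-V/def2-TZVP within 0.9 kcal/mol of its barrier at M06-2X/def2-TZVP plus the class's median: of the steps counted, eight of ten or more bear that out. With no median added, this step's two barriers, 26.9 kcal/mol and 25.3 kcal/mol, are 1.6 kcal/mol apart; the sum comes to 26.2 kcal/mol with the median, 0.9 kcal/mol away: within the allowance. This step belongs to the 126 steps counted.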